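The question is how high the barrier of the step `COC/[C:5](C)=[S+:3]/[O-:8].C[C:4]#[C:9]Br>>COC[C@@:5]1(C)[S:3][O:8][C:4](C)=[C:9]1Br` stands, and on what that number depends. C5 carries a methyl group and a methoxymethyl group and is double-bonded to S3, which bears a positive charge and carries the negatively charged O8. In the other molecule a triple bond joins C4, which bears a methyl group, to C9, which bears a bromine atom. The new bonds are C5-C9 and O8-C4. C5-S3 drops to a single bond, and C4-C9 is a double bond in the product. The product has a five-membered ring of C5, S3, O8, C4 and C9.

The step drawn here, read from left to right, is a 1,3-dipolar cycloaddition of a sulfine (a thiocarbonyl oxide) to an alkyne.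

The forecaster reasoned that the two substituents on C5 would raise the barrier somewhat. The forecaster judged the alkyne only modestly activated by its weakly accepting bromine and weakly donating methyl group. The forecaster thought the weak carbon-sulfur double bond would make the dipole willing, but the linear alkyne should have to bend. For the reaction energy, the forecaster reasoned that a weak carbon-sulfur pi bond and one alkyne pi bond would be traded for a strong carbon-carbon single bond and a carbon-oxygen single bond. The new ring should cost little, and the sulfur-oxygen bond should be of no particular strength. The forecaster concluded that the step would be clearly downhill.

For the energies, the level is ωB97M-V/def2-TZVP//B3LYP-D3(BJ)/def2-SVP in the gas phase and the energies are given in electronic energy, unless something else is named; a barrier is counted from the separated molecules. The calculation gives a barrier in electronic energy above the separated molecules at ωB97M-V/def2-TZVP//B3LYP-D3(BJ)/def2-SVP in the gas phase that comes to 22.2 kcal/mol. The blind forecast of 17.0 kcal/mol for the barrier in electronic energy above the separated molecules at ωB97M-V/def2-TZVP//B3LYP-D3(BJ)/def2-SVP in the gas phase was 5.2 kcal/mol too low.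

The count can also begin where the partners have already come together, with a barrier in electronic energy above the complex of the two partners at ωB97M-V/def2-TZVP//B3LYP-D3(BJ)/def2-SVP in the gas phase that comes to 26.6 kcal/mol. Counted from the complex of the two partners the barrier in electronic energy at B3LYP-D3(BJ)/def2-SVP in the gas phase is 8.3 kcal/mol higher than counted from the separated molecules. Keep basis-set superposition in mind: with a double-zeta basis, partners that sit close use each other's basis functions, so the complex and the saddle point both come out a few kcal/mol too low relative to the separated molecules.

The level of theory is the next thing to vary. On the geometries optimised at B3LYP-D3(BJ)/def2-SVP, the saddle point's and those of the minima on both sides, the barrier in electronic energy above the separated molecules in the gas phase comes to 11.9 kcal/mol at B3LYP-D3(BJ)/def2-SVP, 22.3 kcal/mol at B3LYP/6-31G(d), 20.3 kcal/mol at PBE0-D3(BJ)/def2-TZVP and 22.2 kcal/mol at ωB97M-V/def2-TZVP. Set against the geometry's own level, going from B3LYP-D3(BJ)/def2-SVP to B3LYP/6-31G(d)//B3LYP-D3(BJ)/def2-SVP, in electronic energy in the gas phase, raises the barrier, counted from the separated molecules, by 10.4 kcal/mol. In the same comparison, going from B3LYP-D3(BJ)/def2-SVP to PBE0-D3(BJ)/def2-TZVP//B3LYP-D3(BJ)/def2-SVP, in electronic energy in the gas phase, raises the barrier, counted from the separated molecules, by 8.5 kcal/mol.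

The surrounding medium comes last. Going from the gas phase to a conductor-like polarizable continuum model of toluene at B3LYP-D3(BJ)/def2-SVP, in electronic energy, raises the barrier, counted from the separated molecules, by 1.9 kcal/mol, and going from the gas phase to the SMD (solvation model based on density) continuum model of toluene at B3LYP-D3(BJ)/def2-SVP, in electronic energy, raises the barrier, counted from the separated molecules, by 2.1 kcal/mol. For the second solvent, going from the gas phase to a conductor-like polarizable continuum model of acetonitrile at B3LYP-D3(BJ)/def2-SVP, in electronic energy, raises the barrier, counted from the separated molecules, by 3.5 kcal/mol, and going from the gas phase to the SMD (solvation model based on density) continuum model of acetonitrile at B3LYP-D3(BJ)/def2-SVP, in electronic energy, raises the barrier, counted from the separated molecules, by 3.1 kcal/mol.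

The path ends with a -50.1 kcal/mol reaction energy in electronic energy between the minima at the two ends of the path at ωB97M-V/def2-TZVP//B3LYP-D3(BJ)/def2-SVP in the gas phase. The calculation also holds a -56.8 kcal/mol reaction energy in electronic energy between the minima at the two ends of the path at B3LYP-D3(BJ)/def2-SVP in the gas phase. Beside these stands a -56.7 kcal/mol reaction energy in electronic energy between the separate, relaxed molecules of the two sides at ωB97M-V/def2-TZVP//B3LYP-D3(BJ)/def2-SVP in the gas phase. The blind forecast of -36.0 kcal/mol for the reaction energy in electronic energy between the separate, relaxed molecules of the two sides at ωB97M-V/def2-TZVP//B3LYP-D3(BJ)/def2-SVP in the gas phase was 20.7 kcal/mol too high.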